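We write the step on the board and look only at the structures: `c1cc2c(ccnc2cc1Cl)NCCCNc1n[c:5](ccn1)[Cl:7].C[S-:2]>>n1[c:5](ccnc1NCCCNc1c2ccc(cc2ncc1)Cl)[S:2]C.[Cl-:7]`. The forecaster thought that the two ring nitrogens would take up the negative charge on attack at C5. The step is an attack by an anion at a halogen-bearing aromatic carbon.

Let us read what is drawn. In the substrate, C5 is a carbon of the pyrimidine ring and bears Cl7, and one ring nitrogen is bonded to it. A linker of three methylene groups, with an amine nitrogen at each end, ties the pyrimidine to a chlorine-bearing quinoline. S2 carries the negative charge of the methanethiolate. C5-S2 forms and C5-Cl7 breaks. In the product S2 is bonded to C5 and Cl7 has left as chloride.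

The forecaster argued that in the gas phase the bare anion would be strongly held by the two amine hydrogens of the flexible linker. Much of that hold should have to be given up for the sulfur to reach C5. The forecaster reasoned that this loss would be paid for in the barrier. The forecaster expected a clearly exothermic step, and it reasoned that the transition state would be somewhat early to central. C5-Cl7 should therefore stretch beyond its reactant length, and C5-S2 should stay longer than its final value.

Now we turn to the calculation. Both energies and geometries are those of OrbMol v2 (a neural network potential). Barriers start from the complex of both partners, in gas-phase electronic energy.

How high is the climb? The calculation arrives at a barrier that comes to 6.6 kcal/mol. The blind guess of 13.0 kcal/mol for the barrier proved 6.4 kcal/mol too high. For the step as a whole we write down a -42.5 kcal/mol reaction energy from the first minimum to the last, with the products together as one complex. Only one starting conformer and arrangement of the partners was followed.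

How far have the bonds changed at the transition state? GFN2-xTB provided charges and Wiberg bond orders. There we find C5-S2 with a bond order of 0.22 at the saddle point, beside C5-Cl7 with a bond order of 0.94.

Now we put the lengths on the board, taking the forming bond as our next item. In the product we read C5-S2 measuring 1.76 Å at the path's product end. The saddle point has C5-S2 measuring 2.72 Å in the transition structure. The forecast of 2.20 Å for C5-S2 came out 0.52 Å too short.

That leaves the breaking bond. The reactant shows C5-Cl7 measuring 1.75 Å at the start of the path, and the saddle point shows C5-Cl7 measuring 1.75 Å at the saddle point. The forecast of 2.02 Å for C5-Cl7 lay 0.27 Å too long. The potential stands in for ωB97M-V with def2-TZVPD. To match DFT on similar steps, the energy of the saddle point was lowered by three tenths of a kcal/mol.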